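One bond has to be made and one has to be broken in `c1ccc(/[CH:4]=[CH:8]/[CH2:3][N:2]=[N+:5]=[N-:6])nc1>>c1ccc([C@@H:4]([N:6]=[N+:5]=[N-:2])[CH:8]=[CH2:3])nc1`: N6-C4 is the new bond, and N2-C3 breaks. The azide chain stays in one piece, with N5 at its centre, and it changes the atom through which it holds on to carbon: N2 lets go of C3 while the far end, N6, takes up C4, the carbon that bears the pyridine ring. Between those two carbons stands C8. C3-C8 rises to a double bond, and C8-C4 drops to a single bond. The step drawn here, read from left to right, is a [3,3]-sigmatropic shift of an allylic azide (Winstein rearrangement).

A sceptic asks two things of any quoted barrier for this change. Which kind of energy is meant, and from which point is it counted? One saddle point can carry several correct numbers, so each one needs its label. Energies are given in electronic energy at ωB97M-V/def2-TZVP//B3LYP-D3(BJ)/def2-SVP in the gas phase, unless something else is named, and a barrier is counted from the reactant at its lowest located minimum. On that footing, the saddle point stands at a 27.9 kcal/mol barrier in electronic energy above the reactant at its lowest located minimum at ωB97M-V/def2-TZVP//B3LYP-D3(BJ)/def2-SVP in the gas phase.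

What happens once the vibrations enter? With zero-point energy included, the step has a 26.6 kcal/mol barrier in electronic energy with zero-point energy above the reactant at its lowest located minimum at ωB97M-V/def2-TZVP//B3LYP-D3(BJ)/def2-SVP in the gas phase. Going from electronic energy to electronic energy with zero-point energy at B3LYP-D3(BJ)/def2-SVP in the gas phase lowers the barrier, counted from the reactant at its lowest located minimum, by 1.3 kcal/mol. The next question concerns enthalpy, where the calculation arrives at a 26.3 kcal/mol barrier in enthalpy above the reactant at its lowest located minimum at ωB97M-V/def2-TZVP//B3LYP-D3(BJ)/def2-SVP in the gas phase. And the free energy? Here the harmonic treatment yields a 27.8 kcal/mol barrier in free energy (harmonic, 1 atm) above the reactant at its lowest located minimum at ωB97M-V/def2-TZVP//B3LYP-D3(BJ)/def2-SVP in the gas phase. Does the choice of standard state matter? The other standard state brings a 27.8 kcal/mol barrier in free energy (harmonic, 1 M) above the reactant at its lowest located minimum at ωB97M-V/def2-TZVP//B3LYP-D3(BJ)/def2-SVP in the gas phase.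

The soft vibrations need a closer look. The treatment of low modes after Grimme gives each vibration an entropy between that of a harmonic oscillator and that of a free rotor, closer to the rotor the softer the vibration, while zero-point energy and enthalpy stay harmonic. That treatment produces a 27.3 kcal/mol barrier in free energy (low modes after Grimme, 1 atm) above the reactant at its lowest located minimum at ωB97M-V/def2-TZVP//B3LYP-D3(BJ)/def2-SVP in the gas phase. With the other standard state, the figure is a 27.3 kcal/mol barrier in free energy (low modes after Grimme, 1 M) above the reactant at its lowest located minimum at ωB97M-V/def2-TZVP//B3LYP-D3(BJ)/def2-SVP in the gas phase.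

One question remains on the count itself: where does it begin? The path has a minimum of its own at the reactant end, and a count can start from there. From that point, the step shows a 28.0 kcal/mol barrier in electronic energy above the minimum at the reactant end of the path at ωB97M-V/def2-TZVP//B3LYP-D3(BJ)/def2-SVP in the gas phase.

And where does the step lead? The geometry level yields a reaction energy in electronic energy between the minima at the two ends of the path at B3LYP-D3(BJ)/def2-SVP in the gas phase that comes to 6.9 kcal/mol. The final energies give a reaction energy in electronic energy between the minima at the two ends of the path at ωB97M-V/def2-TZVP//B3LYP-D3(BJ)/def2-SVP in the gas phase that comes to 4.6 kcal/mol.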